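At the reactant end of the path stand two separate molecules, each with its bonds as drawn: the diazo compound `CC(=O)[CH:8]=[N+:6]=[N-:3]` and the alkyne `c1cc(C[C:1]#[CH:9])co1`. The reaction as drawn is `CC(=O)[CH:8]=[N+:6]=[N-:3].c1cc(C[C:1]#[CH:9])co1>>CC(=O)[C@@H:8]1[N:6]=[N:3][C:1](Cc2ccoc2)=[CH:9]1`. As drawn, from left to right, this step is a 1,3-dipolar cycloaddition of a diazo compound to an alkyne.

In the diazo compound, C8 carries the acetyl group and one hydrogen and is double-bonded to N6, which is double-bonded in turn to the terminal N3; N6 bears the positive formal charge and N3 the negative one. In the alkyne, C1 and C9 share the triple bond; C9 is the terminal carbon with its hydrogen, and C1 carries the methylene group that links it to the furan ring. The ring drawn in the product `CC(=O)[C@H:8]1[CH:9]=[C:1](Cc2ccoc2)[N:3]=[N:6]1` has five atoms. Two bonds form: C8-C9 and N3-C1. C8-N6 drops to a single bond, C9-C1 is drawn triple in the alkyne and double in the product, and N6-N3 is drawn double on both sides.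

Energies and bond orders now enter. Here the level is B3LYP-D3(BJ)/def2-SVP in the gas phase, energies are told in electronic energy and a barrier is measured from the complex of the two partners, save where something else is named. By bond order is meant the Wiberg bond order in the IAO basis.

Look at C8 with C9 and at N3 with C1: in the calculation, the point at 4% of the stretch of the path in which the bonds change has an electronic energy at B3LYP-D3(BJ)/def2-SVP in the gas phase of 13.1 kcal/mol above the complex of the two partners, with 2.53 Å for C8-C9 (bond order 0.07), 2.54 Å for N3-C1 (0.06).

Where on the path does the transition state lie? The transition state is reached at 33% of the stretch of the path in which the bonds change. In the optimised structure the reacting atoms form a ring of five atoms, and the arrangement is s-trans: the carbonyl group on C8 has its oxygen on the side of its bond to C8 away from the double bond C8-N6.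

How high does this transition state stand? The climb comes out as a 21.5 kcal/mol barrier at B3LYP-D3(BJ)/def2-SVP in the gas phase, in electronic energy, above the complex of the two partners. Beside it stands a 23.6 kcal/mol barrier at ωB97M-V/def2-TZVP//B3LYP-D3(BJ)/def2-SVP in the gas phase, in electronic energy, above the complex of the two partners.

How far have the two new bonds come there? At the transition state the two forming bonds stand, on average, at 28% of their change in bond order; under 40% counts as early and over 60% as late, so it is early; the per cent of the stretch measures something else, the place on the way. Along the path the bonds change in one stage.

Return to C8-C9 and N3-C1: on the computed path, the point at 98% of the stretch of the path in which the bonds change has an electronic energy at B3LYP-D3(BJ)/def2-SVP in the gas phase of 33.9 kcal/mol below the complex of the two partners, with 1.53 Å for C8-C9 (bond order 0.99), 1.56 Å for N3-C1 (0.99). At 98% of that stretch the path is not yet at its end: the energy there lies 6.0 kcal/mol above the minimum at the product end of the path. The step has a reaction energy of -39.9 kcal/mol at B3LYP-D3(BJ)/def2-SVP in the gas phase, in electronic energy, between the minima at the two ends of the path.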